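Study note on one exchange step. What the forecaster had: the structures, the bonds that change, the level, the medium. What it lacked: every number of the calculation. The reaction as drawn is `C[CH3:7].[H]/N=[C:1](/C)[N:2](C)C>>C[NH:2]C.[H]/N=[C:1](/C)[CH2:7]C`. Partner A is `C[CH3:7]`, which bears H7 and C7, and partner B is `[H]/N=[C:1](/C)[N:2](C)C`, which bears C1 and N2.

Reading the drawing: C7 is one carbon of ethane, H7 is one of its hydrogens, and the other carbon stays a methyl group. C1 is the central carbon of partner B. It carries a methyl group, a double bond to a nitrogen with one hydrogen on it, and a single bond to N2. N2 carries two methyl groups. C1-C7 and N2-H7 form. C7-H7 and N2-C1 break. On the right of the arrow, N2 holds the former H7 in `C[NH:2]C`, and C1 holds C7 in `[H]/N=[C:1](/C)[CH2:7]C`, still with its methyl group and its double bond to nitrogen. The ring at the transition state has four atoms: C1, C7, H7 and N2.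

The forecaster reasoned that nothing in either partner would make this exchange easy. It expected the carbon-hydrogen bond of ethane to be strong and unpolarized, with no neighbouring group to loosen it. The forecaster argued that the lone pair of the dimethylamino group would be delocalized toward C1. That should deactivate C1 toward attack and should make the bond to N2 expensive to lose. N2 was thought to help a little as a proton acceptor. A four-membered arrangement with a hydrogen in one corner should add a severe cost. The forecaster inferred a barrier figure from these costs. The forecaster pictured C1-C7 as far from formed at the transition state, and it thought C7-H7 would be strongly stretched. The forecaster concluded that the transition state should be central, given that stretching and an overall exchange that should cost energy.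

Now the calculation, geometry first. The path opens with C7-H7 measuring 1.10 Å at the reactant end of the path. The optimised transition state then has C7-H7 measuring 1.78 Å at the transition state. The forecast of 1.45 Å for C7-H7 is 0.33 Å shorter than the calculated value. The product end of the path has C1-C7 measuring 1.52 Å at the product end of the path, and the transition state has C1-C7 measuring 2.32 Å at the transition state. The forecast of 2.15 Å for C1-C7 is 0.17 Å shorter than the calculated value. The same structure has N2-H7 measuring 1.09 Å and N2-C1 measuring 1.60 Å. The ends of the path have N2-H7 measuring 1.02 Å at the product end of the path and N2-C1 measuring 1.39 Å at the reactant end of the path.

Next, the energies. The level is ωB97M-V/def2-TZVP//B3LYP-D3(BJ)/def2-SVP in the gas phase and the energies are given in electronic energy, unless something else is named; a barrier is counted from the separated molecules. Comparing the two sides of the arrow, the calculation arrives at a reaction energy in electronic energy between the separate, relaxed molecules of the two sides at ωB97M-V/def2-TZVP//B3LYP-D3(BJ)/def2-SVP in the gas phase that comes to 6.1 kcal/mol. Then the climb, split into its parts. The 71.4 kcal/mol of electronic energy to distort partner A, the 23.3 kcal/mol of electronic energy to distort partner B and the electronic interaction energy of -13.6 kcal/mol between them add up to the barrier of 81.1 kcal/mol in electronic energy above the separated molecules at B3LYP-D3(BJ)/def2-SVP in the gas phase. Now the barrier itself, level by level. On the geometries optimised at B3LYP-D3(BJ)/def2-SVP, the saddle point's and those of the minima on both sides, the barrier in electronic energy above the separated molecules in the gas phase comes to 81.1 kcal/mol at B3LYP-D3(BJ)/def2-SVP, 84.0 kcal/mol at M06-2X/def2-TZVP and 83.9 kcal/mol at ωB97M-V/def2-TZVP. The blind forecast of 78.0 kcal/mol for the barrier in electronic energy above the separated molecules at ωB97M-V/def2-TZVP//B3LYP-D3(BJ)/def2-SVP in the gas phase lies 5.9 kcal/mol under the calculated value.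

Next, the electrons. The charges are IAO charges and the bond orders are of Wiberg's kind, in the IAO basis, at B3LYP-D3(BJ)/def2-SVP. Partner A has taken up 0.16 e of charge at the transition state, and partner B has given up 0.16 e of charge at the transition state. On the atoms of partner A, the path opens with C7 with a charge of -0.38 e at the reactant end of the path and H7 with a charge of 0.11 e. The transition state has C7 with a charge of -0.57 e at the transition state and H7 with a charge of 0.28 e.

Bond orders come last. The bond order of N2-H7 at the transition state, 0.68, is larger than that of C1-C7, 0.31. The bond order of N2-C1 at the transition state, 0.76, is larger than that of C7-H7, 0.15. Now how far each bond has come. C7-H7 stands at 84% of its change in bond order at the transition state, and N2-H7 stands at 74% of its change in bond order. C1-C7 stands at 31% of its change in bond order, and N2-C1 stands at 34% of its change in bond order. At the transition state, N2-C1 and C1-C7 are about equally far along. The path runs in one stage. Along the path C7-H7 and N2-H7 change together, and along the path N2-C1 lags behind C7-H7. The four forming and breaking bonds have made 56% of their change in bond order on average at the transition state. On the look of the transition state, the blind forecast that the transition state would be central holds: the transition state is central.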